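In `COC(=O)[CH:8]=[N+:4]=[N-:5].CN(C)[CH:7]=[CH2:9]>>COC(=O)[C@H:8]1[N:4]=[N:5][C@H:7](N(C)C)[CH2:9]1`, the bonds to be made are C8-C9 and N5-C7, and C8-N4 and C9-C7 each drop to a single bond. As drawn, from left to right, this step is a 1,3-dipolar cycloaddition of a diazo compound to an alkene. The diazo compound on the left is methyl diazoacetate. Its C8 carries one hydrogen and the methyl ester group and is joined to N4, which bears the formal positive charge, while the terminal N5 bears the formal negative charge. The alkene carries two different ends: C7 has one hydrogen and a dimethylamino group, and C9 is a methylene end. On the right stands one neutral molecule with a ring of five atoms, running from C8 through N4, N5, C7 and C9 back to C8. The two ring nitrogens, N4 and N5, are joined by a double bond and carry no formal charge. C8 is a ring carbon bearing the ester group and one hydrogen, with N4 and C9 as its ring neighbours. C7 bears the dimethylamino group and one hydrogen, with N5 and C9 as its ring neighbours. C9 is the ring methylene between them, and C8 and C7 are both drawn as stereocentres. The two levels differ in how the energy is computed, not in the structures: the geometries are those of B3LYP-D3(BJ)/def2-SVP; electronic energies in the gas phase are used throughout; a reaction energy is the difference between the separate, relaxed molecules of the two sides. This step's reaction energy is -16.2 kcal/mol at B3LYP/def2-SVP and -23.0 kcal/mol at B3LYP-D3(BJ)/def2-SVP; the shift is -6.8 kcal/mol. In this class, with 719 steps counted, the shift has its median at -7.8 kcal/mol; -9.7 kcal/mol to -6.3 kcal/mol holds eight of ten; this step, one of those counted, lies inside that span. On a further step of the class, the reaction energy at B3LYP-D3(BJ)/def2-SVP is estimated as the one at B3LYP/def2-SVP less 7.8 kcal/mol, usually to within 1.9 kcal/mol, that span's farthest reach from its median; what the margin covers is the shift's spread among the counted steps, not the error of either level. Applied to this step, the rule turns -16.2 kcal/mol into -24.0 kcal/mol (less 7.8 kcal/mol); at B3LYP-D3(BJ)/def2-SVP the calculation gives -23.0 kcal/mol, 1.0 kcal/mol away, inside the margin.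

How often such an estimate holds was counted on some computed cases of the class; for further cases it may hold less often.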